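At the saddle point of this step, which has come further: the bond that breaks or the bond that forms?

The step as drawn is `C[C:2]([O:1][CH2:4][C:3](CC#N)=[CH2:5])=[S:7]>>C[C:2](=[O:1])[S:7][CH2:5][C:3](CC#N)=[CH2:4]`. As drawn, from left to right, this step is a concerted [3,3] rearrangement of an O-allylic thiono compound to the S-allylic thiolo compound.

Which bonds have to change? S7 starts as the doubly bonded atom on C2, and O1 links C2 to the methylene carbon C4. S7-C5 forms and O1-C4 breaks. Around them, C2-O1 rises to a double bond, S7-C2 drops to a single bond, C4-C3 rises to a double bond and C3-C5 drops to a single bond.

What sits on the reacting atoms? C2 carries a methyl group. C3 carries a methylene group bearing the cyano group, and C4 and C5 are the two methylene ends.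

What shape do the reacting atoms take? They form a ring of six atoms at the transition state, in a chair.

How long are the two bonds there? The optimised structure has S7-C5 at 2.58 Å and O1-C4 at 1.88 Å at the transition state. The two ends of the path have O1-C4 measuring 1.44 Å at the reactant end of the path and S7-C5 measuring 1.84 Å at the product end of the path.

How far has each bond come? Here the bond orders are of Wiberg's kind, in the IAO basis and the charges are IAO charges, at B3LYP-D3(BJ)/def2-SVP. S7-C5 has made 30% of its change in bond order at the transition state, and O1-C4 has made 51% of its change in bond order. At the transition state, O1-C4 is further along than S7-C5.

Which bond carries the motion across the saddle point? The structure has a single imaginary frequency of 446i cm-1. O1-C4 makes up 79% of the stretching of the two forming and breaking bonds in the imaginary mode.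

Does charge gather on the oxygen as its bond to C4 loosens? The calculation finds O1 with a charge of -0.30 e at the reactant end of the path and O1 with a charge of -0.39 e at the transition state. The sulfur side has S7 with a charge of -0.17 e at the reactant end of the path and S7 with a charge of -0.16 e at the transition state.

Where between reactant and product does the saddle point lie? The transition state is central: the two forming and breaking bonds have made 41% of their change in bond order on average at the transition state. Does the change come in one stretch or in pieces? Along the path the bonds change in one stage.

How high is the barrier? Energies are given in free energy (harmonic, 1 atm) at ωB97M-V/def2-TZVP//B3LYP-D3(BJ)/def2-SVP in the gas phase, unless something else is named, and a barrier is counted from the minimum at the reactant end of the path. The climb comes out as a 32.5 kcal/mol barrier at ωB97M-V/def2-TZVP//B3LYP-D3(BJ)/def2-SVP in the gas phase, in free energy (harmonic, 1 atm), above the minimum at the reactant end of the path.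

Where does the step end? The path closes at `C=C(CC#N)CSC(C)=O`, with a -14.8 kcal/mol reaction energy at ωB97M-V/def2-TZVP//B3LYP-D3(BJ)/def2-SVP in the gas phase, in free energy (harmonic, 1 atm), between the minima at the two ends of the path.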